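`CC(C)N1CCC(c2[n:4][c:7](-[c:8]3[cH:6]ccc[c:1]3[Cl:2])[c:9]3[CH2:5]NC(=O)N(c3c2)c2c(Cl)cccc2Cl)CC1`

Start with the rings. The centre of the molecule is a pyridine, fused along one edge to a cyclic urea. The urea nitrogen bonded to the pyridine carries a phenyl ring with a chlorine on each position flanking its link. The urea's other nitrogen bears a hydrogen and is bonded to a ring carbon, which in turn is bonded to the pyridine. A piperidine hangs off the pyridine carbon on the far side of N4, attached through the carbon across from its own nitrogen, and that nitrogen carries an isopropyl group. On the other side of N4 sits C7, and C7 carries a further phenyl ring through C8. Here it is: `CC(C)N1CCC(c2[n:4][c:7](-[c:8]3[cH:6]ccc[c:1]3[Cl:2])[c:9]3[CH2:5]NC(=O)N(c3c2)c2c(Cl)cccc2Cl)CC1`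

The neural network potential OrbMol v2 supplied geometries and energies. What turns is the C7-C8 bond, the single bond joining the pyridine to that last phenyl ring. The piperidine and the urea's own phenyl ring stay attached elsewhere on the frame, and my notes leave them aside. The step is the passage of two joined aromatic rings through a common plane. Next to the axis, C9 belongs to a fused ring, N4 is bare, C1 bears a chlorine and C6 bears a hydrogen. Going through the plane brings C9 past C6 and N4 past C1. H5 is one of the hydrogens on the urea-ring carbon bonded to C9.

The drawing leaves several things open. How far do the rings turn from each other at rest? How tightly do the passing atoms meet at the top? Do the angle at C7 and the C7-C8 bond itself give way? What does the passage cost, and where does the finish lie?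

Now the shape, point by point. The twist of one ring against the other is about 75° at the outset, 7° at the top and about 75° at the finish. The torsion C9-C7-C8-C1 measures 172° at the top. At the top, where C9 meets C6, H5···H6 is down to 1.79 Å. At the top, where N4 meets C1, N4···Cl2 is down to 2.78 Å. The angle C9-C7-C8 runs from 120° at the outset to 126° at the top and to 120° at the finish. At the outset C7-C8 is 1.49 Å, at the top 1.51 Å, at the finish 1.49 Å. The potential approximates ωB97M-V with def2-TZVPD. Now for the energies.

Barriers count from the first minimum, in gas-phase electronic energy. The passage carries a barrier of 15.8 kcal/mol. A single starting conformer underlies the barrier. The end lies at 0.3 kcal/mol against the start, which counts as level. One route remains open in these notes, with the rings passing the other way round. The passage with C9 facing C1 was not computed.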